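The bonds that have to be made and broken carry their atom labels in `[H]/N=[CH:7]\C.[H]/N=[C:3](\C)[OH:8]>>[H]/N=[C:7](C)/[C:3](C)=N/[H].[OH2:8]`: C3-C7 and O8-H7 form, and C7-H7 and C3-O8 break. In this step a carbon-carbon bond forms, a hydrogen-oxygen bond forms, a carbon-hydrogen bond breaks and a carbon-oxygen bond breaks; the steps of its class, steps that start from two molecules, taken from a public data set and computed anew, all share this pattern of bonds between the same elements. For the class it counts which bonds change and which of them share an atom, nothing else in the molecules; no member has more than 10 non-hydrogen atoms. One reactant, ethanimine, is an open chain of two carbons: C7 bears H7 and a methyl group, and its double bond runs to a nitrogen that carries one hydrogen. The other reactant, acetimidic acid, is also an open chain: C3 bears a methyl group and the hydroxyl oxygen O8, which carries its own hydrogen, and its double bond runs to a nitrogen that likewise carries one hydrogen. Neither molecule has a formal charge. H7 passes from C7 to O8, and O8 parts from C3 with the hydrogen it already carries. At the saddle point the reacting atoms C3, C7, H7 and O8 form a ring of four atoms. The new bond C3-C7 gives a diimine, a chain of four carbons in which C3 and C7 each bear a methyl group and a double bond to nitrogen; water, the other product, holds H7 and O8. Geometries from B3LYP-D3(BJ)/def2-SVP; on them electronic energies in the gas phase, barriers from the separated molecules. 85.2 kcal/mol at M06-2X/def2-TZVP, 84.6 kcal/mol at ωB97M-V/def2-TZVP: this step's barrier moves by -0.6 kcal/mol between the two. That move has a median of -0.8 kcal/mol in its class (72 steps computed alike) and runs from -1.4 kcal/mol to -0.3 kcal/mol in eight of ten: this step lies inside that span. Take the barrier at M06-2X/def2-TZVP of a next step computed alike and add the median of its class; the barrier at ωB97M-V/def2-TZVP should lie within 0.6 kcal/mol of that: of the steps counted, eight of ten or more bear that out. Two distances for this step: 0.6 kcal/mol between its barriers at M06-2X/def2-TZVP and at ωB97M-V/def2-TZVP as they stand, 0.2 kcal/mol once the median is added (84.4 kcal/mol): the latter is within the allowance. The 72 steps counted include this step.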